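A: Begin with what the forecaster could see: the drawn reactant `CC[C@@H](O)CC=O`, the drawn product `CC[C@H]1O[C@@H]1CO`, and the bonds that change. No energy, no length and no geometry of the saddle point was available to it.

B: Then read the drawing for me, with the labels.

A: In `CC[C@@H]([OH:5])[CH2:1][CH:6]=[O:8]>>CC[C@H]1[O:5][C@@H:1]1[CH2:6][OH:8]` the hydroxyl oxygen is O5 and carries H5. C1 is the methylene carbon next to the aldehyde carbon C6, and O8 is the aldehyde oxygen. O5-C1 forms, which closes the three-membered ether ring of the product. C1-H1 breaks and C6-H1 forms. O5-H5 breaks and O8-H5 forms. C6-O8 drops to a single bond.

B: So one hydrogen goes from carbon to the neighbouring carbon, and the other goes from oxygen to oxygen. How did the forecaster get from there to a barrier?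

A: The forecaster reasoned that nothing in the molecule helps, since no catalyst and no second molecule is there to carry the proton. It reasoned that the hydrogen shift between adjacent carbons would have to happen while O5 bridges the same pair, but it mistook the pair: O5 bridges C1 and the ethyl-bearing carbon, not C1 and C6. It expected a cost above that of a simple shift or of a proton transfer alone.

B: And the look of the saddle point?

A: The forecaster argued that giving up the carbonyl double bond for a small ring should leave the product above the reactant. From that it expected a late transition state. The forecaster concluded that O5-C1 should already be fairly short there, though longer than in the finished ring. It thought that O8 would take on negative character as the carbonyl opens, so that H5 should sit closer to O8 than to O5.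

B: Now the calculation. Geometry before energy, please.

A: The reacting atoms form a ring of six atoms at the saddle point, which has a single imaginary frequency of 897i cm-1. The ring-closing contact appears as O5-C1 measuring 2.03 Å at the transition state, against O5-C1 measuring 1.43 Å at the product end of the path. On this distance, the blind forecast of 1.85 Å for O5-C1 at the transition state came out 0.18 Å too short.

B: And the proton between the two oxygens?

A: The optimised structure has O8-H5 measuring 1.42 Å and O5-H5 measuring 1.10 Å. The forecast of 1.15 Å for O8-H5 came out 0.27 Å too short.

B: What about the hydrogen that travels between the carbons?

A: There the saddle point shows C1-H1 measuring 1.82 Å and C6-H1 measuring 1.19 Å.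

B: Lengths are one gauge. How far have the bonds come in bond order?

A: One convention to settle beforehand: by bond order is meant the Wiberg bond order in the IAO basis, by charge the IAO charge, at B3LYP-D3(BJ)/def2-SVP. For the carbon pair, C1-H1 has covered 83% of the way to its product bond order at the transition state, and C6-H1 has covered 76% of the way to its product bond order. For the ring closure, O5-C1 has covered 34% of the way to its product bond order. For the proton, O8-H5 has covered 31% of the way to its product bond order, and O5-H5 has covered 30% of the way to its product bond order.

B: And over all five?

A: The several forming and breaking bonds have made 51% of their change in bond order on average. As to where that places the saddle point, the blind forecast that the transition state would be late does not hold: the saddle point is central.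

B: Does the sequence along the path look the same way?

A: Along the path C1-H1 and C6-H1 change together, and along the path O5-C1 lags behind C1-H1. Also, along the path O8-H5 lags behind C6-H1. Still, along the path the bonds change in one stage.

B: Then the energies. Under which convention?

A: Throughout, what follows is electronic energy at ωB97M-V/def2-TZVP on geometries from B3LYP-D3(BJ)/def2-SVP in the gas phase wherever nothing else is named, with each barrier counted from the minimum at the reactant end of the path. The two ends of the path are linked by a reaction energy in electronic energy between the minima at the two ends of the path at ωB97M-V/def2-TZVP//B3LYP-D3(BJ)/def2-SVP in the gas phase that comes to 21.4 kcal/mol.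

B: How high is the climb?

A: The calculation finds a 77.9 kcal/mol barrier in electronic energy above the minimum at the reactant end of the path at ωB97M-V/def2-TZVP//B3LYP-D3(BJ)/def2-SVP in the gas phase. Against that number, the blind forecast of 72.0 kcal/mol for the barrier in electronic energy above the minimum at the reactant end of the path at ωB97M-V/def2-TZVP//B3LYP-D3(BJ)/def2-SVP in the gas phase came out 5.9 kcal/mol too low.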